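The forecaster thought of a methyl carbon open to attack when it saw `c1(CC)nc2c(cc(C)nc2n1Cc1cc2c(cc1)n(C(c1c(cccc1)N[C:2](=O)[O-:7])=O)cc2)C.[CH3:1][Br:9]>>c1cc(c(N[C:2]([O:7][CH3:1])=O)cc1)C(n1ccc2cc(Cn3c4nc(C)cc(C)c4nc3CC)ccc12)=O.[Br-:9]`. The step is a halide displacement at carbon by a carboxylate. As drawn, O7-C1 forms and C1-Br9 breaks. The negative charge stands on O7 of the substrate, and the neutral bromomethane supplies C1.

What would the attack look like? The forecaster pictured O7 attacking C1 opposite Br9, with the three atoms close to a line. It reasoned that the large ring system of the substrate would stand too distant to have much effect on the reacting carbon.

How high would the barrier be? The forecaster reasoned that the charge would be shared between the two oxygens of the carbamate group, with some help from the nitrogen lone pair. It expected a higher barrier than for a localised anion, since delocalised charge would have to concentrate on O7. It argued that the neighbouring carbonyl and nitrogen-hydrogen groups might hold the charge somewhat, which would raise the barrier slightly. The forecaster assumed that the partners would be bound before the attack, so the full cost of reaching the transition state should appear in the barrier. It judged that the free-energy barrier should lie close to the electronic one, perhaps slightly above it.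

How long would the two changing bonds be at the transition state? The forecaster reasoned that the step should be clearly exothermic, so the transition state should be somewhat early. It expected C1-Br9 to be stretched from its normal length. It expected O7-C1 to remain long compared with the same bond in the product.

What does the calculation say of the energy? Both energies and geometries come from OrbMol v2 (a neural network potential). The zero is the partners' complex, with gas-phase free energy (298 K and 1 atm, low modes after Grimme), save where noted. The calculation shows a barrier of 15.9 kcal/mol. The blind guess of 12.0 kcal/mol for the barrier lies 3.9 kcal/mol under the calculated value. The barrier comes from a single initial conformer.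

Next, the bonds. Wiberg bond orders and charges were taken from GFN2-xTB. The saddle point carries an O7-C1 bond order of 0.32 in the transition state, a C1-Br9 bond order of 0.58 and a C2-O7 bond order of 1.37.

Take the bond that breaks: the reactant has C1-Br9 of length 1.97 Å at the path's start, and the saddle point has C1-Br9 at 2.40 Å in the transition structure. The forecast of 2.33 Å for C1-Br9 is 0.07 Å shorter than the calculated value.

The bond that forms comes next: the product has O7-C1 at 1.46 Å at the product end of the path, and the optimised saddle point has an O7-C1 length of 2.00 Å at the saddle point. The guess of 2.02 Å for O7-C1 is 0.02 Å longer than the calculated value. The potential was fitted to ωB97M-V in def2-TZVPD.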